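Let us read the board before we say anything else. Here is the step: `C[S:9][O:7][C@@H:5](C)[C:1]#[C:3]C#N>>C[S@:9](=[O:7])[C:3](C#N)=[C:1]=[CH:5]C`. On the left, S9 carries a methyl group and is bonded to O7. O7 is bonded to C5, and C5 carries a methyl group and a hydrogen of its own. C5 is also the carbon next to the triple bond between C1 and C3, and at the other end of that triple bond C3 bears the cyano group.

Now we trace the atoms across to the right. C3-S9 forms and C5-O7 breaks. C3-C1 drops to a double bond, C1-C5 rises to a double bond, and O7-S9 rises to a double bond. C3, C1, C5, O7 and S9 are the reacting atoms, and at the transition state the calculation has them in a ring of five atoms.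

As drawn, from left to right, this step is a [2,3]-sigmatropic rearrangement of a propargylic sulfenate to an allenyl sulfoxide.

So what do we mean when we say the barrier of this step? How high is it, counted from where, and at which level? One saddle point can carry several numbers, all of them correct, and we want to see which ones this step has.

Here the level is ωB97M-V/def2-TZVP//B3LYP-D3(BJ)/def2-SVP in the gas phase, energies are told in electronic energy and a barrier is measured from the reactant at its lowest located minimum, save where something else is named. This step then has a barrier that comes to 20.9 kcal/mol above the reactant at its lowest located minimum, in electronic energy at ωB97M-V/def2-TZVP//B3LYP-D3(BJ)/def2-SVP in the gas phase.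

Where exactly does that count begin? There is one molecule on the left, with no partner, so no pair of separated molecules comes into it. The minimum at the reactant end of the path is a starting point of its own. The same saddle point also has a barrier that comes to 20.9 kcal/mol above the minimum at the reactant end of the path, in electronic energy at ωB97M-V/def2-TZVP//B3LYP-D3(BJ)/def2-SVP in the gas phase.

Next we keep the geometries in place and change only the level used for the energy. One set of structures, the saddle point and the minima on both sides as optimised at B3LYP-D3(BJ)/def2-SVP, gives a barrier in electronic energy above the reactant at its lowest located minimum in the gas phase of 19.8 kcal/mol at B3LYP-D3(BJ)/def2-SVP, 20.3 kcal/mol at B3LYP/6-31G(d), 13.7 kcal/mol at B3LYP-D3(BJ)/def2-TZVP and 20.9 kcal/mol at ωB97M-V/def2-TZVP.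

How far does each level move the number from the one that belongs to the geometries themselves? Two comparisons belong on the board. First, going from B3LYP-D3(BJ)/def2-SVP to B3LYP/6-31G(d)//B3LYP-D3(BJ)/def2-SVP, in electronic energy in the gas phase, moves the barrier, counted from the reactant at its lowest located minimum, by 0.5 kcal/mol: the two values count as about the same. Second, going from B3LYP-D3(BJ)/def2-SVP to B3LYP-D3(BJ)/def2-TZVP//B3LYP-D3(BJ)/def2-SVP, in electronic energy in the gas phase, lowers the barrier, counted from the reactant at its lowest located minimum, by 6.1 kcal/mol.

And where does the step lead, in energy, from the sulfenate on the left to the sulfoxide on the right? The step has a reaction energy that comes to -2.3 kcal/mol between the minima at the two ends of the path, in electronic energy at ωB97M-V/def2-TZVP//B3LYP-D3(BJ)/def2-SVP in the gas phase. A second count gives a reaction energy that comes to 8.6 kcal/mol between the minima at the two ends of the path, in electronic energy at B3LYP-D3(BJ)/def2-SVP in the gas phase.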